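On seeing the two structures, the forecaster thought of a cycloaddition in which a four-carbon chain closes onto a double bond. The forecaster reasoned that the chlorine at one end of the chain would change its donating power only mildly. It reasoned that the amide group should make the alkene a moderate acceptor. The forecaster judged the given pairing of ends to be the electronically mismatched one, and it expected that mismatch to add to the cost of the climb. From these thoughts the forecaster concluded that the barrier should lie toward the upper end of what ordinary activated cycloadditions show.

On the geometry, the forecaster argued that the unsubstituted alkene carbon should be the electrophilic end, so that the bond made there would be the shorter of the two. The forecaster thought that the bond to the amide-bearing carbon would be the longer one. To the forecaster, two long contacts and a chain already changing its shape should mean a saddle point at a middle stage.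

What must be settled before any of this can be weighed? To begin with, who is who: partner A is `[CH2:8]=[CH:4]/[CH:9]=[CH:3]/Cl`, which bears C3, C4, C8 and C9, and partner B is `[CH2:7]=[CH:5]C(N)=O`, which bears C5 and C7. The drawn reaction is `Cl/[CH:3]=[CH:9]/[CH:4]=[CH2:8].NC(=O)[CH:5]=[CH2:7]>>NC(=O)[C@H:5]1[CH2:8][CH:4]=[CH:9][C@@H:3](Cl)[CH2:7]1`. Read from the drawing, C8-C5 forms and C3-C7 forms, and a six-membered carbon ring results. C4-C9 rises to a double bond. C8-C4 drops to a single bond, as does C9-C3, and as does C5-C7. The chlorine stands on C3 and the amide group on C5.

Is there any stop on the way? In the calculation, the path runs in one stage, and the saddle point, an endo arrangement with partner A s-cis, carries a single imaginary frequency of 489i cm-1.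

How long are the two new contacts there? The optimised structure has C8-C5 measuring 2.34 Å at the transition state. For this contact, the forecast of 2.35 Å for C8-C5 was 0.01 Å too long, which counts as a hit. The other contact is found as C3-C7 measuring 2.16 Å. The forecast of 2.15 Å for C3-C7 was 0.01 Å too short, which counts as a hit.

A length alone does not say how much bonding there is, and a measure has to be agreed on: the bond orders are of Wiberg's kind, in the IAO basis, at B3LYP-D3(BJ)/def2-SVP. By that measure the saddle point shows a C8-C5 bond order of 0.30 at the transition state and a C3-C7 bond order of 0.39. Expressed as progress, the two forming bonds have made 35% of their change in bond order on average. The old multiple bonds can be asked the same question, and the computed answer is a C8-C4 bond order of 1.54, a C9-C3 bond order of 1.46 and a C5-C7 bond order of 1.49. The bond in the middle of partner A shows a C4-C9 bond order of 1.37. Where on the path does that place the saddle point? As to its position, the blind forecast that the transition state would be central does not hold: the saddle point is early.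

How high is the climb, and from where is it counted? The convention comes before the value: barriers are counted from the separated molecules; unless something else is named they are given in free energy (low modes after Grimme, 1 atm), in the gas phase, at PBE0-D3(BJ)/def2-TZVP//B3LYP-D3(BJ)/def2-SVP. What does each molecule pay to take up its shape at the saddle point? In the energy decomposition, the 19.4 kcal/mol of electronic energy to distort partner A, the 8.3 kcal/mol of electronic energy to distort partner B and the electronic interaction energy of -16.3 kcal/mol between them add up to the barrier of 11.4 kcal/mol in electronic energy above the separated molecules at B3LYP-D3(BJ)/def2-SVP in the gas phase. What lies at the far end of the path? The ring product is reached with a reaction energy in free energy (low modes after Grimme, 1 atm) between the separate, relaxed molecules of the two sides at PBE0-D3(BJ)/def2-TZVP//B3LYP-D3(BJ)/def2-SVP in the gas phase that comes to -28.4 kcal/mol. The quantity that the estimate was aimed at remains, and the calculation gives a 28.6 kcal/mol barrier in free energy (low modes after Grimme, 1 atm) above the separated molecules at PBE0-D3(BJ)/def2-TZVP//B3LYP-D3(BJ)/def2-SVP in the gas phase. Set against that value, the blind forecast of 28.0 kcal/mol for the barrier in free energy (low modes after Grimme, 1 atm) above the separated molecules at PBE0-D3(BJ)/def2-TZVP//B3LYP-D3(BJ)/def2-SVP in the gas phase was 0.6 kcal/mol too low, which counts as a hit.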